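In `CC(C)(C)[C:3]1=[CH:4][O:6][C:9]1(C)C>>CC(C)(C)[C:3]([CH:4]=[O:6])=[C:9](C)C` one bond has to be broken, O6-C9, and no atoms that stand apart have to be joined. Trust the drawing for that and for nothing else yet. The reactant holds a four-membered ring of three carbons and one oxygen. Around that ring, C3 carries the tert-butyl group, C4 carries a hydrogen, O6 lies between C4 and C9, and C9 carries two methyl groups. C3 and C4 share the double bond of the ring. In the product the ring is gone: C4 and O6 form an aldehyde group on C3, and C9 with its two methyl groups is joined to C3 by a double bond. Read the remaining bonds one at a time. O6-C4 rises to a double bond. C3-C9 rises to a double bond. C4-C3 drops to a single bond.

The step drawn here, read from left to right, is a four-electron ring opening of a 2H-oxete.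

A drawing records connections; distances, bond orders and heights must come from the calculation. Before any height is accepted, its terms need stating. What follows is electronic energy at B3LYP-D3(BJ)/def2-SVP in the gas phase, with each barrier counted from the minimum at the reactant end of the path, wherever nothing else is named. The same care goes for the bonds. Bond orders are Wiberg bond orders in the IAO basis and charges are IAO charges. Along the path the bonds change in one stage.

Now press on the one bond that breaks. How long has O6-C9 grown, and what bond order is left to it? 50% into the stretch of the path in which the bonds change, the electronic energy at B3LYP-D3(BJ)/def2-SVP in the gas phase stands at 26.8 kcal/mol above the minimum at the reactant end of the path; O6-C9 is 2.03 Å long (bond order 0.52). By what point has O6-C9 made half of its change? O6-C9 has made half of its change by 54% of the stretch of the path in which the bonds change. And the saddle point itself: where does the transition state lie? The transition state comes at 60% of that stretch. Is a transition state at that place early, central or late? Early or late is judged here by the bond order: the breaking bond has come 59% of its way at the transition state (early under 40%, late over 60%), which makes it central; the place on the way, in per cent of the stretch, is a second measure.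

How high does the ring have to be pushed to reach it? The calculation finds a barrier of 27.5 kcal/mol at B3LYP-D3(BJ)/def2-SVP in the gas phase, in electronic energy, above the minimum at the reactant end of the path. A second level of theory gives a barrier of 31.3 kcal/mol at ωB97M-V/def2-TZVP//B3LYP-D3(BJ)/def2-SVP in the gas phase, in electronic energy, above the minimum at the reactant end of the path.

Back to the atoms: C9 and O6 are the pair to watch. Beyond the transition state, what bond order does O6-C9 still keep? 93% into the stretch of the path in which the bonds change, the electronic energy at B3LYP-D3(BJ)/def2-SVP in the gas phase stands at 20.4 kcal/mol above the minimum at the reactant end of the path; O6-C9 is 2.37 Å long (bond order 0.14). The path goes on beyond the point at 93% of that stretch: the energy there is still 33.7 kcal/mol above the minimum at the product end of the path. The step as drawn comes out with a -13.3 kcal/mol reaction energy at B3LYP-D3(BJ)/def2-SVP in the gas phase, in electronic energy, between the minima at the two ends of the path.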